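What has to happen to the bonds in `COC[C@@H:4]1[CH:5]=[CH:8][CH2:1][C:3](=O)[O:7]1>>COC/[CH:4]=[CH:5]\[CH:8]=[CH2:1].O=[C:3]=[O:7]`, and how high is the barrier for it?

Two bonds have to break, C1-C3 and C4-O7, and no bond forms between atoms that start out apart. The step drawn here, read from left to right, is a retro-hetero-Diels-Alder loss of carbon dioxide from a 3,6-dihydro-2-pyranone to a diene.

Take the reactant by its ring. In `COC[C@@H:4]1[CH:5]=[CH:8][CH2:1][C:3](=O)[O:7]1` the six ring atoms run C4, C5, C8, C1, C3, O7, and O7 closes back onto C4. C3 is the carbonyl carbon of a cyclic ester: it bears the carbonyl oxygen outside the ring, the ring oxygen O7, and C1. C1 is a methylene group standing between C3 and C8. C5 and C8 carry one hydrogen each and share the one carbon-carbon double bond of the ring. C4 is the stereocentre: it holds one hydrogen, O7, C5 and a methoxymethyl side chain. The ether oxygen and the methyl group of that chain have no part in any bond change. No atom carries a formal charge.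

Now the changes. C1-C3 breaks at the methylene side of the ring, and C4-O7 breaks at the side-chain end, which opens the ring at two places. C1-C8 rises to a double bond, C4-C5 rises to a double bond, and C5-C8 drops to a single bond. This gives the diene `[CH2:1]=[CH:8]/[CH:5]=[CH:4]\COC`, in which C1 is a methylene end and C4 has lost its stereocentre, keeping its hydrogen and side chain, drawn cis to C8. C3-O7 rises to a double bond, and `O=[C:3]=[O:7]` leaves with C3 doubly bonded to both oxygens.

Electronic energies in the gas phase, barriers from the reactant at its lowest located minimum; both levels on geometries from B3LYP-D3(BJ)/def2-SVP. At B3LYP/def2-SVP this step's barrier is 46.5 kcal/mol, at B3LYP-D3(BJ)/def2-SVP 45.7 kcal/mol: a move by -0.8 kcal/mol. Among the 476 steps of its class computed alike the median move is -1.0 kcal/mol; between -1.7 kcal/mol and -0.1 kcal/mol lie eight of ten: this step lies inside that span. A next step of this class computed alike: its barrier at B3LYP/def2-SVP plus the class's median, give or take 0.9 kcal/mol, is what to expect at B3LYP-D3(BJ)/def2-SVP: it held in eight of ten or more of these steps. For this step the sum is 45.5 kcal/mol and the barrier at B3LYP-D3(BJ)/def2-SVP 45.7 kcal/mol: 0.2 kcal/mol apart, within the allowance.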